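Question: for the rearrangement `[H]/N=[C:7]1\[O:5][C:2]1(N(C)O)[CH3:8]>>[H]/N=[C:7](/[CH3:8])[C:2](N(C)O)=[O:5]`, what would one forecast from the structures alone, what does the calculation give, and what became of each guess?

The forecaster thought of a ring opening joined to a shift of the methyl group. Before its reasoning is retold, the drawn structures are read. In the reactant `[H]/N=[C:7]1\[O:5][C:2]1([CH3:8])N(C)O` the atoms C2, O5 and C7 make a three-membered ring. C7 carries the exocyclic imine nitrogen. C2 carries the methyl carbon C8 and the nitrogen of the hydroxylamino group. In the product `[H]/N=[C:7](/[CH3:8])[C:2](=[O:5])N(C)O` the ring is gone and the methyl group stands on the imine carbon. Between the two pictures C7-O5 breaks, C8-C2 breaks and C8-C7 forms. C2-O5 rises to a double bond. The reacting atoms C2, O5, C7 and C8 make up a ring of four atoms at the saddle point.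

The forecaster reasoned that O5 would keep the electron pair of the cleaved ring bond and become the carbonyl oxygen on C2. It reasoned that C7 would turn electron-poor and would accept the methyl group from C2. For the barrier, the forecaster judged that the question was the positive character building at C7. The imine nitrogen was expected to lend its lone pair to C7, which should lower the cost of opening the ring. The hydroxylamino nitrogen was expected to stabilise the developing carbonyl group. The forecaster thought a methyl group a poor migrating group, so the shift itself should cost some energy. The release of the small ring was expected to drive the rearrangement, and the forecaster concluded that the barrier would be moderate.

For the geometry, the forecaster judged ring opening to be the easier part, so C7-O5 should be clearly stretched at the transition state. The bond from the methyl carbon to C2 was expected to be stretched somewhat less. On the position, the forecaster argued that the large energy release should pull the transition state toward the reactant, but it reasoned that the appreciable bond changes would push it the other way. Its guess was a central transition state.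

The saddle point and the energies are the RGD1 data set's: electronic energies at B3LYP-D3/TZVP in the gas phase, each side as the set optimised it. The set assigned the saddle point to this reaction with a trained classifier and reports no path followed from it at a DFT level. Bond orders (Wiberg, IAO basis) and IAO charges are ours, at B3LYP-D3(BJ)/def2-SVP on the set's geometries.

The geometry of the four-atom ring comes next. The calculation gives lengths of 2.16 Å for C8-C7 and 1.82 Å for C8-C2 and 2.33 Å for C7-O5 at the transition state. For the two bonds of the methyl carbon, C8-C7 at the transition state, 2.16 Å, is longer than C8-C2, 1.82 Å. The bond orders describe the same picture: the calculation gives a C7-O5 bond order of 0.20 at the transition state and a C2-O5 bond order of 1.39. On the shares of change: C7-O5 has made 85% of its change in bond order, and C8-C2 has made 47% of its change in bond order. For the forming bond, C8-C7 has made 31% of its change in bond order. On the ring bond and the breaking methyl bond, C7-O5 is further along than C8-C2 at the transition state. The overall measure is this: on average the three forming and breaking bonds stand at 54% of their change in bond order at the transition state. The charges at the two ring atoms that part are -0.60 e on O5 and 0.26 e on C7.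

Now the energies. The calculation gives a 44.1 kcal/mol barrier above the reactant. For the change between reactant and product it gives a -37.4 kcal/mol reaction energy. For the back reaction it gives a reverse barrier of 81.4 kcal/mol above the product.

The verdicts are taken item by item. On the ring bond: the blind forecast of 2.05 Å for C7-O5 at the transition state came out 0.28 Å too short. On the breaking methyl bond: the forecast of 1.95 Å for C8-C2 came out 0.13 Å too long, which counts as a hit. On the position of the saddle point: the blind forecast that the transition state would be central holds: the saddle point is central. On the height: the blind forecast of 30.0 kcal/mol for the barrier came out 14.1 kcal/mol too low.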